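Seeing a five-membered ring that must fall apart into two fragments, the forecaster thought of a cycloaddition run backwards. The starting ring is `C[c:5]1[o:6][n:7][n:2][cH:4]1`, with a methyl group on C5, and it gives `C[C:5]#[CH:4]` and `[N+:7](=[N-:2])=[O:6]`. Two ring bonds are at stake: C4-N2 breaks and C5-O6 breaks. What remains of the ring is the carbon pair on one side and the three heteroatoms on the other.

What would have to be known to guess the barrier? The forecaster reasoned that oxygen would share its lone pair with the ring only reluctantly. It thought that the chain of nitrogen, nitrogen and oxygen would be weakly bound, so the reactant should sit high in energy. The forecaster concluded that the barrier should therefore be moderate, and it expected the methyl group to change that only slightly.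

What of the two breaking bonds? The forecaster judged that C5-O6 should be the weaker and more polarized bond, and that it should be the more stretched at the saddle point. C4-N2 was expected to be the less stretched. Where would the saddle point lie? The forecaster argued that the triple bond and the cumulated triatomic would be only partly made there, so the transition state should lie midway along the path.

Now the calculation, geometry before energy. How long are these bonds in the ring to begin with? The calculation gives C4-N2 measuring 1.37 Å at the reactant end of the path and C5-O6 measuring 1.33 Å. At the saddle point it gives lengths of 2.01 Å for C4-N2 and 2.18 Å for C5-O6 at the transition state. Lengths alone do not say how much bonding is left. For that a convention is needed: by bond order is meant the Wiberg bond order in the IAO basis, by charge the IAO charge, at B3LYP-D3(BJ)/def2-SVP. With it, the bond order of C4-N2 at the transition state, 0.39, is larger than that of C5-O6, 0.26. As for the distance travelled, on average the two breaking bonds stand at 74% of their change in bond order at the transition state. The calculation also gives a synchronicity of 0.94 at the transition state, and the path has a single stage.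

How high is the climb? The convention comes before the number: barriers are counted from the minimum at the reactant end of the path; unless something else is named they are given in electronic energy, in the gas phase, at ωB97M-V/def2-TZVP//B3LYP-D3(BJ)/def2-SVP. The calculation gives a 74.8 kcal/mol barrier in electronic energy above the minimum at the reactant end of the path at ωB97M-V/def2-TZVP//B3LYP-D3(BJ)/def2-SVP in the gas phase. For the whole step it gives a reaction energy of 43.8 kcal/mol in electronic energy between the minima at the two ends of the path at ωB97M-V/def2-TZVP//B3LYP-D3(BJ)/def2-SVP in the gas phase.

The guesses can now be taken one at a time. On the carbon-nitrogen distance: the blind forecast of 2.05 Å for C4-N2 at the transition state came out 0.04 Å too long, which counts as a hit. On the carbon-oxygen distance: the forecast of 2.20 Å for C5-O6 came out 0.02 Å too long, which counts as a hit. On the place of the saddle point along the path: the blind forecast that the transition state would be central does not hold: the saddle point is late. On the energy: the blind forecast of 28.0 kcal/mol for the barrier in electronic energy above the minimum at the reactant end of the path at ωB97M-V/def2-TZVP//B3LYP-D3(BJ)/def2-SVP in the gas phase came out 46.8 kcal/mol too low.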